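In `Fc1ccccc1[NH2+:6][BH3-:4].C[C:3](C(F)(F)F)=[O:8]>>Fc1ccccc1[NH:6][BH2:4].C[C@H:3](C(F)(F)F)[OH:8]` the bonds to be made are H6-O8 and H4-C3, and the bonds to be broken are H6-N6 and B4-H4. The step drawn here, read from left to right, is a transfer of two hydrogens from an amine borane to a carbonyl group. The amine borane is `[BH3-:4][NH2+:6]c1ccccc1F`. Its nitrogen, N6, carries four groups: the hydrogen H6, a second hydrogen, the boron B4 and a six-membered benzene ring. That ring bears a fluorine on the carbon next to the one attached to N6. The boron B4 carries three hydrogens, of which H4 is the one that moves, and is otherwise bonded to N6. As drawn, N6 has a formal positive charge and B4 a formal negative charge, and the molecule as a whole is neutral. The carbonyl partner is the ketone `C[C:3](=[O:8])C(F)(F)F`, which has no formal charges. Its carbon C3 is double-bonded to O8 and carries a methyl group and a trifluoromethyl group, with no hydrogen on it. The two hydrogens leave different atoms of the amine borane: H6 stands on nitrogen and H4 on boron. They arrive at different atoms of the carbonyl group: H6 at O8 and H4 at C3. In the same step C3-O8 drops to a single bond. Two products are drawn. The alcohol `C[C@@H:3]([OH:8])C(F)(F)F` has H4 new on C3 and H6 new on O8; C3 now carries four different groups and is drawn with one configuration. The other product, `[BH2:4][NH:6]c1ccccc1F`, has no formal charge on N6 or B4; N6 now bears one hydrogen and B4 two, and the two atoms remain bonded to each other. Counted from the complex of the two partners: electronic energies, gas phase, geometries from B3LYP-D3(BJ)/def2-SVP throughout. From the separated molecules this step's barrier at B3LYP-D3(BJ)/def2-SVP reads -7.9 kcal/mol: the minus sign means that the saddle point lies below them; they first bind to a complex 13.9 kcal/mol below them, and from that complex the barriers here are counted. Keep basis-set superposition in mind: with a double-zeta basis, partners that sit close use each other's basis functions, so the complex and the saddle point both come out a few kcal/mol too low relative to the separated molecules. 6.0 kcal/mol at B3LYP-D3(BJ)/def2-SVP, 7.8 kcal/mol at B3LYP-D3(BJ)/def2-TZVP: this step's barrier moves by +1.8 kcal/mol between the two. Over 155 steps of the class, computed alike, that change has a median of +1.4 kcal/mol; its middle eight tenths run from +0.7 kcal/mol to +1.9 kcal/mol: this step lies inside that span. What to allow for on a next step of this class computed alike: 0.7 kcal/mol around the barrier at B3LYP-D3(BJ)/def2-SVP with the class's median added, as in eight of ten or more of these steps. On this step itself 6.0 kcal/mol with the median added gives 7.4 kcal/mol, 0.4 kcal/mol from the 7.8 kcal/mol at B3LYP-D3(BJ)/def2-TZVP: within that allowance; taken as it is, the barrier at B3LYP-D3(BJ)/def2-SVP misses that at B3LYP-D3(BJ)/def2-TZVP by 1.8 kcal/mol; this step is itself among the 155 steps counted.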